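Start with the drawing: partner A is `F[c:8]1nc[cH:3][n:2][n:9]1`, which bears N2, C3, C8 and N9, and partner B is `[CH:5]#[C:1]Cc1ccccc1OC`, which bears C1 and C5. In partner A a fluorine sits on C8, and C8 stands between N9 and another ring nitrogen. C3 carries a hydrogen, and N2 is bonded to C3 and N9. In partner B, C5 is the alkyne's end carbon and carries a hydrogen, while C1 carries a methylene, and that methylene leads to a benzene ring with a methoxy group next to the point of attachment.

Here is the whole change: `F[c:8]1nc[cH:3][n:2][n:9]1.COc1ccccc1C[C:1]#[CH:5]>>COc1ccccc1C[c:1]1[c:8](F)nc[cH:3][cH:5]1.[N:2]#[N:9]`. The step drawn here, read from left to right, is a Diels-Alder reaction of a triazine or pyridazine with an alkyne in which dinitrogen leaves in the same kinetic step. From the saddle point the path followed at this level leads down to the aromatic ring and dinitrogen and passes the bicyclic adduct's geometry without stopping at a minimum.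

What has to happen at the bonds? C8-C1 and C3-C5 form, C8-N9 and N2-C3 break, and N2 and N9 leave as dinitrogen. So you have three questions. How do the two new bonds and the two breaking bonds stand at the saddle point? Which partner gives electrons? What does it cost to bend each partner into shape?

Go to the saddle point. The optimised structure has a single imaginary frequency of 501i cm-1 and 2.25 Å for C8-C1 and 2.10 Å for C3-C5 and 1.37 Å for C8-N9 and 1.38 Å for N2-C3 at the transition state. Set beside that C8-N9 measuring 1.32 Å at the reactant end of the path and N2-C3 measuring 1.33 Å. Which bonds carry the motion of that mode? C3-C5 makes up 53% of the stretching of the four forming and breaking bonds in the imaginary mode, and C8-C1 makes up 44% of the stretching of the four forming and breaking bonds in the imaginary mode.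

By bond order is meant the Wiberg bond order in the IAO basis, by charge the IAO charge, at B3LYP-D3(BJ)/def2-SVP. How far has each bond come? C8-C1 has made 22% of its change in bond order at the transition state, and C3-C5 has made 27% of its change in bond order. For the bonds that break, C8-N9 has made 13% of its change in bond order, and N2-C3 has made 16% of its change in bond order. On average the four forming and breaking bonds stand at 20% of their change in bond order, and the saddle point is early. What about the sequence? Along the path C8-C1 changes before C8-N9, and along the path C3-C5 changes before C8-N9. For the two breaking bonds, along the path N2-C3 and C8-N9 change together. The path runs in two stages through a single transition state, with no minimum between them.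

Who gives electrons? Partner B has given up 0.09 e of charge at the transition state, and partner A has taken up 0.09 e of charge at the transition state.

Now for the energies. Unless something else is named, an energy here is a free energy (harmonic, 1 M) at ωB97M-V/def2-TZVP on geometries from B3LYP-D3(BJ)/def2-SVP in the gas phase and a barrier is counted from the separated molecules. The orbitals come next: the gap from the HOMO of partner B to the LUMO of partner A at B3LYP-D3(BJ)/def2-SVP, 3.4 eV, is smaller than the gap from the HOMO of partner A to the LUMO of partner B at B3LYP-D3(BJ)/def2-SVP, 6.7 eV. And the cost of bending? The electronic distortion energy of partner A at B3LYP-D3(BJ)/def2-SVP in the gas phase, 22.6 kcal/mol, is larger than that of partner B, 12.3 kcal/mol. Opposite those costs stands an electronic interaction energy of -17.2 kcal/mol between the two distorted partners at the transition state at B3LYP-D3(BJ)/def2-SVP in the gas phase.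

How high is the climb? The calculation gives a barrier of 33.8 kcal/mol above the separated molecules, in free energy (harmonic, 1 M) at ωB97M-V/def2-TZVP//B3LYP-D3(BJ)/def2-SVP in the gas phase. Where does the step end? It closes with a reaction energy that comes to -99.4 kcal/mol between the separate, relaxed molecules of the two sides, in free energy (harmonic, 1 M) at ωB97M-V/def2-TZVP//B3LYP-D3(BJ)/def2-SVP in the gas phase.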